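In `CC(=O)[N-:7][N+:3](C)=[CH2:5].COC(=O)[CH:8]=[CH2:6]>>COC(=O)[C@H:8]1[CH2:5][N:3](C)[N:7](C(C)=O)[CH2:6]1`, two bonds have to be made, C5-C8 and N7-C6, and none has to be broken outright. As drawn, from left to right, this step is a 1,3-dipolar cycloaddition of an azomethine imine to an alkene.

What becomes of the two double bonds at the reacting atoms? C5-N3 drops to a single bond. C8-C6 drops to a single bond.

What is the molecule on the left? `[CH2:5]=[N+:3](C)[N-:7]C(C)=O` is the azomethine imine, a chain of three atoms. C5 is a methylene end, double-bonded to N3. N3 carries a methyl group and a formal positive charge. N7 carries an acetyl group and a formal negative charge.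

What is its partner? `[CH2:6]=[CH:8]C(=O)OC` is methyl acrylate. Its C8 carries the methoxycarbonyl group and one hydrogen, and its C6 is a methylene end.

What stands on the product side? `COC(=O)[C@H:8]1[CH2:5][N:3](C)[N:7](C(C)=O)[CH2:6]1` is a single neutral molecule with a five-membered ring, which runs from C8 through C5, N3, N7 and C6 and back to C8. The ring holds three carbons and two adjacent nitrogens, and both formal charges are gone. C5 and C6 are now ring methylene groups, with C8 between them. C8 is a stereocentre, drawn with one configuration.

A reaction energy is the difference between the separate, relaxed molecules of the two sides; one set of geometries, optimised at B3LYP-D3(BJ)/def2-SVP, serves both levels; the comparison is of electronic energies in the gas phase. This step's reaction energy reads -47.0 kcal/mol at B3LYP-D3(BJ)/def2-SVP and -48.6 kcal/mol at ωB97M-V/def2-TZVP; that is a shift of -1.6 kcal/mol. In this class, with 238 steps counted, the shift has a median of -1.9 kcal/mol, eight of ten from -2.9 kcal/mol to -0.7 kcal/mol; among those counted, this step lies inside that span. Given a further step of the class, take 1.9 kcal/mol off its reaction energy at B3LYP-D3(BJ)/def2-SVP to estimate the one at ωB97M-V/def2-TZVP, allowing 1.2 kcal/mol, that span's farthest reach from its median; that margin is on the change of level alone. This step by the rule: -47.0 kcal/mol less 1.9 kcal/mol comes to -48.9 kcal/mol; at ωB97M-V/def2-TZVP the calculation gives -48.6 kcal/mol, a gap of 0.3 kcal/mol, inside the margin.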